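`C[S@:9](=[O:1])[C@:6]1(C2CCCC2)CC[CH2:5]1`

The question: what happens to the bonds H5-O1, H5-C5 and C6-S9 in `C[S@:9](=[O:1])[C@:6]1(C2CCCC2)CC[CH2:5]1>>C[S:9][OH:1].C1CCC([C:6]2=[CH:5]CC2)C1`? The step drawn here, read from left to right, is a sulfoxide syn elimination. H5-O1 has to be made, and H5-C5 and C6-S9 have to be broken. The reactant `C[S@](=O)C1(C2CCCC2)CCC1` is a sulfoxide: S9 carries a methyl group and the oxygen O1, and its third bond runs to C6 of a cyclobutane ring. C6 also bears a cyclopentyl group and is bonded to C5, a methylene group of the same ring. H5 is one of the two hydrogens on C5. H5 passes from C5 to O1, the oxygen on S9. C6-S9 breaks, and C5-C6 rises to a double bond. The products are two molecules. One, `C[S:9][OH:1]`, is methanesulfenic acid, with the methyl group and O1 on S9 and the former H5 on O1; sulfur and oxygen are drawn joined by a single bond there, where the reactant has a double bond between them. The other, `[CH:5]1=[C:6](C2CCCC2)CC1`, is a cyclobutene, with the cyclopentyl group on C6 and one hydrogen remaining on C5. All barriers rest on electronic energies from B3LYP-D3(BJ)/def2-SVP; every barrier is taken from the reactant at its lowest located minimum; the geometries are those optimised in the gas phase, and a solvent model enters by single-point energies on them. In the gas phase this step's barrier is 26.3 kcal/mol; in a conductor-like polarizable continuum model of acetonitrile it is 28.6 kcal/mol; that makes a shift of +2.3 kcal/mol. In the class as counted, 106 steps, the median shift of the barrier is +2.0 kcal/mol; eight of ten lie between +0.8 kcal/mol and +3.0 kcal/mol; this step, itself counted, lies within that span. For a further step that belongs to this class, add 2.0 kcal/mol to the value in the gas phase, and the result estimates that step's barrier in the conductor-like model of acetonitrile, plus or minus 1.2 kcal/mol (so far does the span reach from its median); the margin tells how well the one medium's barrier can stand in for the other's, nothing on the continuum model's accuracy; with 1.2 kcal/mol of margin on 2.0 kcal/mol, eight cases of ten share the sign of the shift, while its size runs from +0.8 kcal/mol to +3.0 kcal/mol. Worked through for this step, 26.3 kcal/mol plus 2.0 kcal/mol equals 28.3 kcal/mol; the calculation in the conductor-like model of acetonitrile gives 28.6 kcal/mol; the two lie 0.3 kcal/mol apart, inside the margin; had nothing been added, 2.3 kcal/mol would lie between the two. With the geometries unchanged, a better level, ωB97M-V/def2-TZVP, gives this step a gas-phase barrier of 38.6 kcal/mol.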